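`C[N-:4][N+:7]#[C:1]C(F)(F)F.CO[CH:6]=[CH2:2]`

Two bonds have to be made here, C1-C2 and N4-C6, and nothing has to be broken outright. The partners are `C[N-:4][N+:7]#[C:1]C(F)(F)F` and `CO[CH:6]=[CH2:2]`, and what they give is `CO[C@@H:6]1[N:4](C)[N:7]=[C:1](C(F)(F)F)[CH2:2]1`.

What do the drawn structures show? In the nitrogen-bearing partner, C1 carries the trifluoromethyl group and is triply bonded to N7, which holds a formal positive charge. N7 is joined in turn to N4, which carries a methyl group and a formal negative charge. In the other partner, C2 is a methylene end, doubly bonded to C6, and C6 bears the methoxy group.

What else has to change as the new bonds close? As drawn, C1-N7 drops to a double bond and C2-C6 drops to a single bond. The product is a ring of five atoms that holds the two nitrogens, with the methoxy group on the carbon next to the methylated nitrogen. At the transition state the reacting atoms C1, C2, C6, N4 and N7 likewise form a ring of five.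

Three things are open. Where on the path does the transition state lie? How high is it? And do the two new bonds close as a pair, or one and then the other?

Two conventions are needed to follow the path. For the bonds, by bond order is meant the Wiberg bond order in the IAO basis, by charge the IAO charge. For the energies, the level is B3LYP-D3(BJ)/def2-SVP in the gas phase and the energies are given in electronic energy, unless something else is named; a barrier is counted from the complex of the two partners.

Where is the top of the path, and how do the two carbon ends and the nitrogen-carbon pair stand there? The thing to look at is each of the two gaps between the partners, with the bond order that goes with it: at 19% of the stretch of the path in which the bonds change the electronic energy at B3LYP-D3(BJ)/def2-SVP in the gas phase is 7.5 kcal/mol above the complex of the two partners, with C1-C2 at 2.27 Å (bond order 0.26), N4-C6 at 2.75 Å (0.10). In the calculation, the transition state comes at 19% of the stretch of the path in which the bonds change.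

How high is the climb, then? The saddle point stands for a barrier of 7.5 kcal/mol in electronic energy above the complex of the two partners at B3LYP-D3(BJ)/def2-SVP in the gas phase. With the energy taken anew on the same geometry, the calculation gives a barrier of 9.6 kcal/mol in electronic energy above the complex of the two partners at ωB97M-V/def2-TZVP//B3LYP-D3(BJ)/def2-SVP in the gas phase.

What is the sequence of the two closures? As for that, along the path C1-C2 changes before N4-C6. Each bond has its own mark on the path: C1-C2 is half changed at 30% of the stretch of the path in which the bonds change, while N4-C6 is half changed at 66% of that stretch.

What remains is the product end. The thing to look at now is the ring itself, with both of its new links in place, and where the energy has arrived relative to the starting complex: at 99% of the stretch of the path in which the bonds change the electronic energy at B3LYP-D3(BJ)/def2-SVP in the gas phase is 44.0 kcal/mol below the complex of the two partners, with C1-C2 at 1.51 Å (bond order 0.99), N4-C6 at 1.60 Å (0.87).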